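Let us start with what sits around the reacting atoms in `Clc1ccccc1-c1cccc[n:3]1.[CH2:7]1[O:9][O:4]1>>Clc1ccccc1-c1cccc[n+:3]1[O-:9].[CH2:7]=[O:4]`. N3 is the ring nitrogen of a pyridine. The ring carbon next to N3 carries a phenyl ring, and that phenyl ring has a chlorine on the carbon next to the link between the two rings. Across from it stands a three-membered ring of C7, O9 and O4, with two hydrogens on C7 and no other group at all. O9 is bonded to O4 and to C7, and nothing else sits on either oxygen. Comparing the two sides of the arrow, N3-O9 forms, O9-O4 breaks, O9-C7 breaks, and O4-C7 rises to a double bond.

The step drawn here, read from left to right, is an oxidation of a pyridine at nitrogen to its N-oxide by a dioxirane.

What should we anticipate from the drawing alone? The forecaster reasoned that the chloroaryl ring beside N3 would raise the barrier. The forecaster reasoned that the lack of alkyl groups on C7 would make the peroxide very reactive and hold the barrier down. The forecaster reasoned that a strongly downhill step forming a carbonyl group would pass through an early transition state. The forecaster expected O9-C7 to lag behind O9-O4 as a normal single bond. It reasoned that O9-C7 would let go only after the oxygen-oxygen cleavage was essentially done. It expected two recognizable stages on the descent from the transition state, oxygen-oxygen scission and then the release of formaldehyde.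

Let us fix our conventions. Unless something else is named, an energy here is an electronic energy at B3LYP-D3(BJ)/def2-SVP in the gas phase and a barrier is counted from the complex of the two partners. By bond order is meant the Wiberg bond order in the IAO basis.

O9 is the atom to watch, with N3-O9, O9-O4 and O9-C7 around it: once 45% of the stretch of the path in which the bonds change lies behind, the electronic energy at B3LYP-D3(BJ)/def2-SVP in the gas phase has come to 16.2 kcal/mol above the complex of the two partners; N3-O9 measures 1.76 Å (bond order 0.53), O9-O4 measures 1.96 Å (0.43), O9-C7 measures 1.46 Å (0.82). Where does the transition state lie? The transition state is reached at 45% of the stretch of the path in which the bonds change. The blind forecast that the transition state would be early holds: judged by how far the bond changes have come at the transition state, 38% on average (under 40% early, over 60% late), the transition state is early; the per cent of the stretch says where it lies on the way, which is another measure.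

How high is that climb? The calculation gives a barrier of 24.8 kcal/mol in electronic energy above the complex of the two partners at ωB97M-V/def2-TZVP//B3LYP-D3(BJ)/def2-SVP in the gas phase, and beside it a barrier of 16.2 kcal/mol in electronic energy above the complex of the two partners at B3LYP-D3(BJ)/def2-SVP in the gas phase. The blind forecast of 13.0 kcal/mol for the barrier in electronic energy above the complex of the two partners at B3LYP-D3(BJ)/def2-SVP in the gas phase turned out 3.2 kcal/mol too low.

Do O9-O4 and O9-C7 change together or one after the other? The blind forecast that O9-O4 would change before O9-C7 along the path holds: along the path O9-C7 lags behind O9-O4. Each bond has its own mark on the way: N3-O9 has made half of its change by 51% of the stretch of the path in which the bonds change, O9-O4 has made half of its change by 40% of that stretch, and O9-C7 has made half of its change by 67% of that stretch.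

And the shape of the whole path? The blind forecast that the path would run in two stages does not hold: the path runs in one stage.

We look once more at N3-O9, O9-O4 and O9-C7: once 96% of the stretch of the path in which the bonds change lies behind, the electronic energy at B3LYP-D3(BJ)/def2-SVP in the gas phase has come to 21.0 kcal/mol below the complex of the two partners; N3-O9 measures 1.28 Å (bond order 1.21), O9-O4 measures 2.46 Å (0.06), O9-C7 measures 1.99 Å (0.18). At 96% of that stretch the path is not yet at its end: the energy there lies 15.4 kcal/mol above the minimum at the product end of the path. The step comes with a -36.4 kcal/mol reaction energy in electronic energy between the minima at the two ends of the path at B3LYP-D3(BJ)/def2-SVP in the gas phase.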